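I start with the bonds to make in `COc1ccc(-[c:2]2[n:8][n:3][cH:10][n:11][n:1]2)cc1.CO[C:4]#[CH:7]>>COc1ccc([C@@:2]23[N:8]=[N:3][C@@H:10]([N:11]=[N:1]2)[CH:7]=[C:4]3OC)cc1`: C2-C4 forms and C10-C7 forms. No bond breaks outright as drawn.

Now I read the left side. The six-membered ring holds four nitrogens and two carbons, C2 and C10. C2 carries the methoxyphenyl group and C10 carries a hydrogen. The other molecule has C4, with the methoxy group, and C7, with a hydrogen. I take the ring bonds one by one. C2-N1 drops to a single bond. C2-N8 drops to a single bond. N3-C10 drops to a single bond. N11-C10 drops to a single bond. N1-N11 rises to a double bond. N8-N3 rises to a double bond. C4-C7 is drawn triple on the left and double on the right.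

The step drawn here, read from left to right, is a Diels-Alder reaction of an azine with an alkyne.

I want one number for the climb. How high is this saddle point? How far does that number move with the level? How far does it move with the medium?

I fix the terms now: unless something else is named, an energy here is an electronic energy at ωB97M-V/def2-TZVP on geometries from B3LYP-D3(BJ)/def2-SVP in the gas phase and a barrier is counted from the separated molecules. The calculation gives this saddle point a 17.1 kcal/mol barrier in electronic energy above the separated molecules at ωB97M-V/def2-TZVP//B3LYP-D3(BJ)/def2-SVP in the gas phase.

Next I freeze the atoms and change the level. Keeping the structures of the saddle point and of the minima on both sides as B3LYP-D3(BJ)/def2-SVP gave them, the barrier in electronic energy above the separated molecules in the gas phase is 11.6 kcal/mol at B3LYP-D3(BJ)/def2-SVP, 9.4 kcal/mol at B3LYP-D3(BJ)/6-31G(d), 15.1 kcal/mol at M06-2X/6-311+G(d,p), 8.9 kcal/mol at PBE0-D3(BJ)/def2-SVP and 17.1 kcal/mol at ωB97M-V/def2-TZVP.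

Now I go through the shifts one at a time. I keep the functional and change the basis: going from B3LYP-D3(BJ)/def2-SVP to B3LYP-D3(BJ)/6-31G(d)//B3LYP-D3(BJ)/def2-SVP, in electronic energy in the gas phase, lowers the barrier, counted from the separated molecules, by 2.2 kcal/mol. Next I change functional and basis both: going from B3LYP-D3(BJ)/def2-SVP to M06-2X/6-311+G(d,p)//B3LYP-D3(BJ)/def2-SVP, in electronic energy in the gas phase, raises the barrier, counted from the separated molecules, by 3.5 kcal/mol. Then I keep the basis and change the functional: going from B3LYP-D3(BJ)/def2-SVP to PBE0-D3(BJ)/def2-SVP//B3LYP-D3(BJ)/def2-SVP, in electronic energy in the gas phase, lowers the barrier, counted from the separated molecules, by 2.7 kcal/mol.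

The medium comes last. One model first: going from the gas phase to a conductor-like polarizable continuum model of acetonitrile at B3LYP-D3(BJ)/def2-SVP, in electronic energy, lowers the barrier, counted from the separated molecules, by 1.3 kcal/mol. Then the second model: going from the gas phase to the SMD (solvation model based on density) continuum model of acetonitrile at B3LYP-D3(BJ)/def2-SVP, in electronic energy, moves the barrier, counted from the separated molecules, by 0.0 kcal/mol: the two values count as about the same. Now the other pair. One model first: going from the gas phase to a conductor-like polarizable continuum model of toluene at B3LYP-D3(BJ)/def2-SVP, in electronic energy, moves the barrier, counted from the separated molecules, by 0.5 kcal/mol: the two values count as about the same. Then the second model: going from the gas phase to the SMD (solvation model based on density) continuum model of toluene at B3LYP-D3(BJ)/def2-SVP, in electronic energy, raises the barrier, counted from the separated molecules, by 1.9 kcal/mol.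

Where does the step lead? The step has a -30.8 kcal/mol reaction energy in electronic energy between the minima at the two ends of the path at B3LYP-D3(BJ)/def2-SVP in the gas phase. The step shows a -35.0 kcal/mol reaction energy in electronic energy between the minima at the two ends of the path at ωB97M-V/def2-TZVP//B3LYP-D3(BJ)/def2-SVP in the gas phase.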